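The question is how high the barrier is on each of the two routes by which `O=C=CBr` and `O=CCF` can close to a four-membered lactone, the trans lactone and the cis lactone, and how the two transition states compare.

Start with the structures as drawn. In `O=[C:8]=[CH:3]Br` a bromine atom and a hydrogen sit on C3, and C3 is doubly bonded to C8, which also carries a doubly bonded oxygen. In `FC[CH:4]=[O:6]` C4 carries a hydrogen and the fluoromethyl group, and C4 is doubly bonded to O6. The reaction joins C3 to C4 and C8 to O6. Two bonds form, C3-C4 and C8-O6, while C3-C8 drops to a single bond and C4-O6 drops to a single bond. The ring of the product holds four atoms, C3, C4, O6 and C8, and the oxygen on C8 stays outside it as a carbonyl group. The bromine stays on C3 and the fluoromethyl group stays on C4, and C3 and C4 are neighbours in the ring.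

Both paths make and change the same bonds. The fork lies in how the two groups stand to each other on the ring. The trans lactone path, `O=[C:8]=[CH:3]Br.FC[CH:4]=[O:6]>>O=[C:8]1[C@H:3](Br)[C@@H:4](CF)[O:6]1`, puts them on opposite sides. The cis lactone path, `O=[C:8]=[CH:3]Br.FC[CH:4]=[O:6]>>O=[C:8]1[C@H:3](Br)[C@H:4](CF)[O:6]1`, puts them on the same side.

The forecaster pictured the aldehyde coming in crosswise, its carbonyl group lined up over the C3-C8 double bond. It reasoned that the fluoromethyl group would lie away from the oxygen on C8, and that this would bring it to the side of the bromine at ring closure. The forecaster thought that a small group beside a large but soft bromine would carry only a small penalty. The cis approach should also turn the carbon-fluorine dipole away from the negative charge expected to build on the oxygen on C8. The trans path would have to rotate the fluoromethyl group toward that oxygen or twist the approach, at a small cost. The forecaster expected that the cis lactone path would have the lower barrier.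

Energies are given in electronic energy at ωB97M-V/def2-TZVP//B3LYP-D3(BJ)/def2-SVP in the gas phase, unless something else is named, and a barrier is counted from the separated molecules. Now the two barriers. The blind forecast that the cis lactone path would have the lower barrier does not hold: the barrier in electronic energy above the separated molecules at ωB97M-V/def2-TZVP//B3LYP-D3(BJ)/def2-SVP in the gas phase on the trans lactone path, 19.6 kcal/mol, and that on the cis lactone path, 19.4 kcal/mol, are about the same. As a gap, the barrier in electronic energy above the separated molecules at ωB97M-V/def2-TZVP//B3LYP-D3(BJ)/def2-SVP in the gas phase of the cis lactone path and that of the trans lactone path lie 0.2 kcal/mol apart, which counts as about the same. The cis lactone path and the trans lactone path lie too close to name a winner.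

Next come the two transition states. Bond orders are Wiberg bond orders in the IAO basis, at B3LYP-D3(BJ)/def2-SVP. On their position along the path, the transition state is early in both paths. Two bonds are forming at each of them, C3-C4 and C8-O6, and the comparison can go bond by bond. The two paths are about the same in the mean share of their change in bond order that the two forming bonds have made and the share of its change in bond order that C3-C4 has made, all at the transition state. The difference lies at the other forming bond. For C8-O6, the share of its change in bond order that C8-O6 has made at the transition state of the cis lactone path, 32%, is smaller than that at the transition state of the trans lactone path, 40%.

How evenly do the two new bonds run at each saddle point? For the synchronicity, the synchronicity at the transition state of the cis lactone path, 1.00, is larger than that at the transition state of the trans lactone path, 0.85. On the cis lactone path itself, at the transition state of the cis lactone path, C3-C4 and C8-O6 are about equally far along.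

The two products as drawn hold the same ring and the same groups, and they are told apart by the relation of the bromine to the fluoromethyl group. For these products, the reaction energy in electronic energy between the separate, relaxed molecules of the two sides at ωB97M-V/def2-TZVP//B3LYP-D3(BJ)/def2-SVP in the gas phase on the trans lactone path, -38.4 kcal/mol, is lower than that on the cis lactone path, -37.0 kcal/mol. For a second pair of barriers, the barrier in electronic energy above the separated molecules at B3LYP-D3(BJ)/def2-SVP in the gas phase on the trans lactone path, 15.1 kcal/mol, and that on the cis lactone path, 15.4 kcal/mol, are about the same.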